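`COC(=O)C[N+:3](=[CH2:6])[O-:2].C1CC1[N:4]=[CH2:8]`

One partner has a methyl ester group on the carbon next to N3, and the other has a cyclopropyl ring directly on N4: `COC(=O)C[N+:3](=[CH2:6])[O-:2].C1CC1[N:4]=[CH2:8]>>COC(=O)C[N:3]1[CH2:6][CH2:8][N:4](C2CC2)[O:2]1`. As drawn, from left to right, this step is a 1,3-dipolar cycloaddition of a nitrone to an imine. This way round is one of two ways in which these two partners could add; calculation alone does not settle which way such partners take in an experiment.

In the nitrone `[CH2:6]=[N+:3]([O-:2])CC(=O)OC`, N3 is the middle atom of the dipole and has a positive formal charge. It is double-bonded to the methylene end C6 and single-bonded to O2, which has the negative formal charge. In the imine `[CH2:8]=[N:4]C1CC1`, N4 is double-bonded to the methylene end C8. Two bonds form: C6-C8 forms between the two methylene ends, and O2-N4 forms between the nitrone oxygen and the imine nitrogen. C6-N3 drops to a single bond, and C8-N4 drops to a single bond. The product `COC(=O)C[N:3]1[CH2:6][CH2:8][N:4](C2CC2)[O:2]1` is a five-membered ring of two nitrogens, one oxygen and two carbons, and it has a new carbon-carbon link and a new nitrogen-oxygen link. N3 and O2 now carry no formal charge.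

Barriers from the separated molecules, in electronic energy, in the gas phase, on geometries optimised at B3LYP-D3(BJ)/def2-SVP. 12.2 kcal/mol at B3LYP-D3(BJ)/def2-SVP, 19.3 kcal/mol at ωB97M-V/def2-TZVP: this step's barrier moves by +7.1 kcal/mol between the two. Over 65 steps of the class, computed alike, that change has a median of +3.3 kcal/mol; its middle eight tenths run from +2.1 kcal/mol to +4.5 kcal/mol: this step lies over the upper end of that span. What carries over to a next step computed alike is the barrier at B3LYP-D3(BJ)/def2-SVP plus the class's median, with an allowance of 1.2 kcal/mol, as an estimate of the barrier at ωB97M-V/def2-TZVP: eight of ten or more of the counted steps lay inside. Before anything is added, this step's two barriers stand 7.1 kcal/mol apart; with the median added the sum reads 15.5 kcal/mol and misses by 3.8 kcal/mol: outside the allowance. This step does not belong to the 65 steps counted.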